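Where between reactant and product does the transition state of this step lie? The step as drawn is `C/[N:3]=[CH:4]/[CH:5]=[C:1](/c1cccc([N+](=O)[O-])c1)[O:9][C:8](C)=O>>C[N:3](/[CH:4]=[CH:5]\[C:1](c1cccc([N+](=O)[O-])c1)=[O:9])[C:8](C)=O`. As drawn, from left to right, this step is a 1,5-shift of an acyl group from oxygen to nitrogen. In the reactant, C8 is the carbonyl carbon of an acetyl group and is bonded to O9. O9 stands on C1, which also carries the nitrophenyl ring. A double bond joins C1 to C5, C5 is singly bonded to C4, and a double bond joins C4 to N3, which bears a methyl group. The product keeps this chain of atoms and has the acetyl group on nitrogen. N3-C8 forms and O9-C8 breaks. The drawing also rearranges the chain: C1-O9 rises to a double bond, C5-C1 drops to a single bond, C4-C5 rises to a double bond, and N3-C4 drops to a single bond.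

Several questions are open. How long are N3-C8 and O9-C8 at the saddle point? How far has each moved toward its product bond order? Where do the four bonds of the chain stand at that point? Does the nitrogen give up electrons as it meets C8, and does the departing oxygen take them up?

The charges are IAO charges and the bond orders are of Wiberg's kind, in the IAO basis, at B3LYP-D3(BJ)/def2-SVP. The breaking bond starts from an O9-C8 distance of 1.39 Å at the reactant end of the path, and the optimised saddle point has N3-C8 at 1.86 Å and O9-C8 at 1.55 Å at the transition state. The new bond ends with an N3-C8 distance of 1.41 Å at the product end of the path. In bond orders, the saddle point shows N3-C8 with a bond order of 0.44 at the transition state and O9-C8 with a bond order of 0.68. N3-C8 has covered 40% of the way to its product bond order, and O9-C8 has covered 30% of the way to its product bond order. The two forming and breaking bonds have made 35% of their change in bond order on average, and the step has a synchronicity of 0.86 at the transition state. The chain of atoms carries C1-O9 with a bond order of 1.20 at the transition state and C4-C5 with a bond order of 1.23. Its other two bonds appear as C5-C1 with a bond order of 1.50 and N3-C4 with a bond order of 1.65.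

For the electrons, the calculation places -0.27 e on N3 at the reactant end of the path and -0.18 e on N3 at the transition state. The departing oxygen carries -0.34 e on O9 at the reactant end of the path and -0.37 e on O9 at the transition state. As for the position on the path, this is an early transition state.

How high is the climb to this point, and where does the step end? Unless something else is named, an energy here is an electronic energy with zero-point energy at ωB97M-V/def2-TZVP on geometries from B3LYP-D3(BJ)/def2-SVP in the gas phase, and a barrier is counted from the reactant at its lowest located minimum. The climb comes out as a barrier of 10.8 kcal/mol in electronic energy with zero-point energy above the reactant at its lowest located minimum at ωB97M-V/def2-TZVP//B3LYP-D3(BJ)/def2-SVP in the gas phase. The step ends with a reaction energy of -8.2 kcal/mol in electronic energy with zero-point energy between the separate, relaxed molecules of the two sides at ωB97M-V/def2-TZVP//B3LYP-D3(BJ)/def2-SVP in the gas phase.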